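Two bonds have to be made in `[CH:1]#[N+:4][CH2-:2].NC(=O)[CH:7]=[CH2:8]>>NC(=O)[C@@H:7]1[CH:1]=[N:4][CH2:2][CH2:8]1`, C1-C7 and C2-C8, and none is drawn as broken. The step drawn here, read from left to right, is a 1,3-dipolar cycloaddition of a nitrile ylide to an alkene. The ylide `[CH:1]#[N+:4][CH2-:2]` is an open chain of three heavy atoms, C1, N4 and C2. C1 bears one hydrogen and is joined to N4 by a triple bond. N4 carries the formal positive charge and stands between C1 and C2. C2 bears two hydrogens and the formal negative charge. The two ends of this chain, C1 and C2, are the atoms that take up the new bonds. The alkene `NC(=O)[CH:7]=[CH2:8]` has its double bond between C7 and C8. C7 bears one hydrogen and the primary amide group, attached through the carbonyl carbon. The amide atoms carry no labels, and the group stays intact across the arrow. C8 is a methylene end with two hydrogens and no substituent. Neither alkene carbon bears a formal charge as drawn. The labels give the pairing: C1 meets C7, the carbon with the amide group, and C2 meets C8, the unsubstituted end. Each alkene carbon receives one new bond, and C7-C8 drops to a single bond. The product `NC(=O)[C@@H:7]1[CH:1]=[N:4][CH2:2][CH2:8]1` is a neutral five-membered ring of C1, N4, C2, C8 and C7, with both formal charges gone. C1 keeps its hydrogen and now has a double bond to nitrogen. C7 now bears hydrogen, the amide group, C1 and C8, and is a stereocentre, drawn as one enantiomer. Both barriers are electronic energies in the gas phase, counted from the complex of the two partners, on geometries from B3LYP-D3(BJ)/def2-SVP. The two molecules first bind to a complex that lies 6.9 kcal/mol below them at B3LYP-D3(BJ)/def2-SVP; from the separated molecules the saddle point stands at 0.0 kcal/mol: the barriers here count from the complex, where the climb starts. One caution: in a basis of this size each partner borrows the other's basis functions once the two are close, which lowers the complex and the transition state by a few kcal/mol against the separated molecules (basis-set superposition). The barrier of this step: 6.9 kcal/mol at B3LYP-D3(BJ)/def2-SVP; 6.5 kcal/mol at B3LYP-D3(BJ)/def2-TZVP; the move, -0.4 kcal/mol. The class's own record, 193 steps computed alike: a median move of +0.3 kcal/mol, eight of ten from -0.3 kcal/mol to +0.7 kcal/mol: this step lies under the lower end of that span. The class's median move, +0.3 kcal/mol, is small: what counts on a next step of this class computed alike is the allowance: the barrier at B3LYP-D3(BJ)/def2-SVP with the median added came within 0.6 kcal/mol of the barrier at B3LYP-D3(BJ)/def2-TZVP in eight of ten or more of these steps. This step's own sum, 7.2 kcal/mol, misses its barrier at B3LYP-D3(BJ)/def2-TZVP by 0.7 kcal/mol: more than the allowance; taken as it is, the barrier at B3LYP-D3(BJ)/def2-SVP misses that at B3LYP-D3(BJ)/def2-TZVP by 0.4 kcal/mol; this step is itself among the 193 steps counted.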